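`C=[C:7]1C(C)[CH:9]1[NH:3][C:5](C)=O`

The bonds to make and break here all run between the atoms labelled C5, C7, C9 and N3: `C=[C:7]1C(C)[CH:9]1[NH:3][C:5](C)=O>>[H]/[N:3]=[CH:9]\C(C)[C:7](=C)[C:5](C)=O`. In this step, as in every member of its class, a carbon-carbon bond forms, a carbon-carbon bond breaks, a carbon-nitrogen bond breaks and a carbon-nitrogen single bond becomes a double bond; the members are steps that start from one molecule, all from two public data sets and recomputed here. For the class it counts which bonds change and which of them share an atom, nothing else in the molecule; no member has more than 10 non-hydrogen atoms. Read as a bench chemist reads a drawing, the left side is a methylenecyclopropane carrying an acetamide. Its three-membered ring is built from C7, C9 and one further carbon, which bears a methyl group and a hydrogen. C7 is the ring carbon with the exocyclic methylene attached by a double bond, and it has no hydrogen of its own. C9 bears one hydrogen and the amide nitrogen N3. N3 has one hydrogen and is joined to C5, the carbonyl carbon of the acetyl group, which also carries a methyl group and a double-bonded oxygen. In the step, C5-C7 forms. C7-C9 breaks and the three-membered ring opens. C5-N3 breaks, and C9-N3 rises to a double bond. At the saddle point the reacting atoms C5, C7, C9 and N3 form a ring of four atoms. The product is an open-chain ketone and imine: C7 now bears the acetyl group beside its methylene, and C9, with its one hydrogen, is double-bonded to N3, which bears one hydrogen. In this class one molecule passes through the saddle point; level, geometries and harmonic frequencies: B3LYP-D3(BJ)/def2-SVP, gas phase; both barriers count from the minimum at the reactant end of the path. Zero-point energy is what a molecule's vibrations keep at absolute zero; a barrier takes in its change from starting point to saddle point. This step's barrier is 72.6 kcal/mol in electronic energy and 70.7 kcal/mol with zero-point energy: a correction of -1.9 kcal/mol. The class is counted over 151 steps: their median correction is -3.2 kcal/mol, and four in five of them fall between -4.2 kcal/mol and -2.4 kcal/mol; the step told here lies over that range. For a further step of the class: its electronic barrier less 3.2 kcal/mol, margin 1.0 kcal/mol: enough in at least four of five counted steps. Here: 69.4 kcal/mol with the median correction, 70.7 kcal/mol by the calculation: 1.3 kcal/mol apart, outside the margin.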